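Take only what the drawing allows: `CC(C)(C)[C@H:1]1[CH:7]=[C:8](C(F)(F)F)[O:5]1>>CC(C)(C)/[CH:1]=[CH:7]/[C:8](C(F)(F)F)=[O:5]`. On the left stands a ring of four atoms, C1, C7, C8 and O5. C1 carries a tert-butyl group and a hydrogen, C7 carries a hydrogen, and C8 carries the trifluoromethyl group. On the right the ring is gone, and an open chain remains, with the tert-butyl group and the trifluoromethyl group at its two ends.

The bond drawn to break is O5-C1. In the drawing, O5-C8 rises to a double bond, C7-C1 rises to a double bond, and C8-C7 drops to a single bond.

The step drawn here, read from left to right, is a four-electron ring opening of a 2H-oxete.

What has to be known? How far has O5-C1 stretched at the saddle point? How far have the bonds around the ring changed there? Does O5 take up charge as it parts from C1? How high is the climb, and where does the step end?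

Begin with the length. The calculation locates a saddle point with a single imaginary frequency of 566i cm-1. The optimised structures have O5-C1 at 1.49 Å at the reactant end of the path and O5-C1 at 2.02 Å at the transition state.

A length alone gives no measure of bonding, and for that a scale is needed: bond orders are Wiberg bond orders in the IAO basis and charges are IAO charges, at B3LYP-D3(BJ)/def2-SVP. On that scale, O5-C1 stands at 50% of its change in bond order at the transition state. What of the bonds around the ring? The calculation has O5-C8 with a bond order of 1.36, C7-C1 with a bond order of 1.23 and C8-C7 with a bond order of 1.50.

Where between reactant and product does this structure lie? This is a central transition state. Is there a stopping point on the way? The path runs in one stage.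

Now the charge, atom by atom. Oxygen O5 carries -0.38 e on O5 at the reactant end of the path and -0.44 e on O5 at the transition state. And C1, the other end of the breaking bond? It carries 0.12 e on C1 at the reactant end of the path and 0.13 e on C1 at the transition state.

The energy remains to be asked about, and its terms need stating: the setting, unless another is named: free energy (harmonic, 1 M), ωB97M-V/def2-TZVP//B3LYP-D3(BJ)/def2-SVP, the gas phase, with a barrier measured from the minimum at the reactant end of the path. How high is the climb? The calculation gives a barrier of 23.0 kcal/mol at ωB97M-V/def2-TZVP//B3LYP-D3(BJ)/def2-SVP in the gas phase, in free energy (harmonic, 1 M), above the minimum at the reactant end of the path. Where does the step end? It ends with a -24.9 kcal/mol reaction energy at ωB97M-V/def2-TZVP//B3LYP-D3(BJ)/def2-SVP in the gas phase, in free energy (harmonic, 1 M), between the minima at the two ends of the path.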